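`Cc1ccc(-[n:7]2[n:3][n:9][c:5](C)[n:1]2)cc1`

Look at the groups on the ring before anything else. The ring has five atoms, four nitrogens and one carbon. N7 carries a para-methylphenyl ring, and C5 carries a methyl group. Between those two substituted atoms sits N1, bonded to both and bearing no group of its own. On the other side of the ring you find N3 and N9, side by side, again with no group on either: N3 is bonded to N7, and N9 is bonded to C5. Keep that layout in mind, and now read the step as drawn: `Cc1ccc(-[n:7]2[n:3][n:9][c:5](C)[n:1]2)cc1>>Cc1ccc([N-:7][N+:1]#[C:5]C)cc1.[N:3]#[N:9]`.

The step drawn here, read from left to right, is a loss of dinitrogen from a 2,5-disubstituted tetrazole to a nitrile imine.

What has to happen, going by the drawing? Two bonds break, C5-N9 and N7-N3. That frees the N3-N9 pair, which leaves as dinitrogen, drawn with a triple bond. The three atoms that remain, N7, N1 and C5, stay in one chain. The aryl ring stays on N7 and the methyl group stays on C5. The drawing puts a formal negative charge on N7, a formal positive charge on N1 and a triple bond between N1 and C5. No new bond forms anywhere.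

What should you expect from this? The forecaster reasoned from the structures alone, with no number in hand. The forecaster reasoned that giving up the ring would be paid back only in part by the strong triple bond of dinitrogen. It expected the products to lie above the reactant in electronic energy. It guessed a figure for the barrier from that balance. It thought the aryl group and the methyl group would each give only mild help to the charges of the nitrile imine.

Which bond should go ahead? The forecaster argued that N7-N3 would be the weaker of the two, as a nitrogen-nitrogen single bond with the aryl group on N7 to take up electron density. It reasoned that C5-N9 would be stronger and would need C5 to become nitrile-like. It pictured a single continuous stage up to one transition state, with N7-N3 stretching first and C5-N9 catching up afterward.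

Where should that transition state sit? The forecaster reasoned that products above the reactant should push it somewhat past the midpoint. It thought the remaining change toward a linear nitrile imine would keep it from being truly late. It concluded that the transition state would be central.

Now to the calculation. Two conventions come in at this point. The level is B3LYP-D3(BJ)/def2-SVP in the gas phase and the energies are given in electronic energy, unless something else is named; a barrier is counted from the minimum at the reactant end of the path. The charges are IAO charges and the bond orders are of Wiberg's kind, in the IAO basis.

Take the two ring bonds that must go, and look at them near the start of the stretch in which the bonds change. What do you find there? 3% into the stretch of the path in which the bonds change, the electronic energy at B3LYP-D3(BJ)/def2-SVP in the gas phase stands at 12.3 kcal/mol above the minimum at the reactant end of the path; C5-N9 is 1.37 Å long (bond order 1.27), N7-N3 is 1.46 Å long (1.13).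

Keep those lengths and bond orders in your head as you move on. Next, go to the highest point of the path. Where does the transition state lie? The transition state lies at 61% of the stretch of the path in which the bonds change. And what is there to see in the same two bonds at that place? 61% into the stretch of the path in which the bonds change, the electronic energy at B3LYP-D3(BJ)/def2-SVP in the gas phase stands at 39.7 kcal/mol above the minimum at the reactant end of the path; C5-N9 is 1.78 Å long (bond order 0.53), N7-N3 is 2.19 Å long (0.31). At 61% of that stretch the path is not yet at its end: the energy there lies 20.0 kcal/mol above the minimum at the product end of the path. The step as a whole carries a reaction energy of 19.7 kcal/mol in electronic energy between the minima at the two ends of the path at B3LYP-D3(BJ)/def2-SVP in the gas phase.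

And how high is the transition state, the price of getting across? The climb to this saddle comes out as a barrier in electronic energy above the minimum at the reactant end of the path at B3LYP-D3(BJ)/def2-SVP in the gas phase that comes to 39.7 kcal/mol. Right beside it stands a barrier in electronic energy above the minimum at the reactant end of the path at ωB97M-V/def2-TZVP//B3LYP-D3(BJ)/def2-SVP in the gas phase that comes to 47.4 kcal/mol. On the height, the blind forecast of 38.0 kcal/mol for the barrier in electronic energy above the minimum at the reactant end of the path at B3LYP-D3(BJ)/def2-SVP in the gas phase was 1.7 kcal/mol too low, which counts as a hit. As for the place of the saddle on the path, the blind forecast that the transition state would be central does not hold: judged by how far the bond changes have come, the transition state is late.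

Do the two bonds change together or one after the other? Track each of them on its own along the stretch. N7-N3 is half changed at 32% of the stretch of the path in which the bonds change, and C5-N9 is half changed at 56% of that stretch. The blind forecast that N7-N3 would change before C5-N9 along the path holds: along the path N7-N3 changes before C5-N9.

And the path as a whole, how many stages do you count? The forecast that the path would run in one stage holds: along the path the bonds change in one stage.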